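Which groups sit at the reacting atoms? The reaction as drawn carries the answer: `C[n:9]1[n:7][n:3][c:1](-c2ccc(-c3ccccc3)cc2)[n:6]1>>C[N-:9][N+:6]#[C:1]c1ccc(-c2ccccc2)cc1.[N:7]#[N:3]`. As drawn, from left to right, this step is a loss of dinitrogen from a 2,5-disubstituted tetrazole to a nitrile imine.

What does each atom of the ring bear? The tetrazole is a five-membered ring of four nitrogen atoms and one carbon atom. C1 carries a phenyl ring, and that phenyl ring carries a second phenyl ring at its para position. N9 carries a methyl group. N6, N7 and N3 carry no substituent.

How are these atoms linked? Going round the ring, N9 is bonded to N7, N7 to N3, N3 to C1, C1 to N6, and N6 to N9. N6 therefore stands alone between the two substituted atoms, and the other path round the ring from N9 to C1 runs through N7 and N3.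

Which bonds break? There are two, C1-N3 and N9-N7. Each joins a substituted atom to one member of the pair N7 and N3, so the ring is cut at two places and that pair comes away as a unit. The methyl group and the two phenyl rings take part in none of the drawn changes.

What is new in the products? N7 and N3 make up dinitrogen, a separate molecule with a triple bond between its two atoms. The other product is an open chain. In it, C1-N6 is drawn as a triple bond, and C1 keeps its biphenyl unit. N6 bears a formal positive charge. N9 keeps its methyl group and its bond to N6, and bears a formal negative charge.

B3LYP-D3(BJ)/def2-SVP, gas phase, for energies, geometries and harmonic frequencies alike; in this class one molecule passes through the saddle point, and both barriers count from the reactant at its lowest located minimum.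

The energy that vibrations keep at absolute zero, the zero-point energy, differs between starting point and saddle point: that difference is added.

44.0 kcal/mol in electronic energy, 40.1 kcal/mol with zero-point energy: a correction of -3.9 kcal/mol.

197 reactions of the class are counted: their median correction is -3.7 kcal/mol, and four of five run from -3.9 kcal/mol to -3.6 kcal/mol.

A margin of 0.2 kcal/mol around the electronic barrier less 3.7 kcal/mol took in at least four in five of these reactions: keep it for a further reaction.

What the median correction gives here, 40.3 kcal/mol, misses the computed 40.1 kcal/mol by 0.2 kcal/mol: inside the margin.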